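Start with what sits at the reacting atoms, and read it off the reaction as drawn: `CCC(=O)C(C)(C)[C:1]#[CH:7].C[S:3][OH:6]>>CCC(=O)C(C)(C)/[CH:1]=[CH:7]/[S@:3](C)=[O:6]`. As drawn, from left to right, this step is a syn addition of a sulfenic acid to an alkyne over five centres, giving the vinyl sulfoxide. What does the alkyne carry at each end? C7 is the terminal carbon and bears one hydrogen. C1 is bonded to a carbon with two methyl groups, and that carbon is bonded in turn to the carbonyl carbon of an ethyl ketone. And the other molecule? You see a sulfur with a methyl group and an oxygen, and the oxygen carries H6. Which bonds change? H6 passes from O6 to C1: O6-H6 breaks and C1-H6 forms. S3 bonds to the terminal carbon through the new bond C7-S3. Where does that leave the alkyne? C1-C7, a triple bond in the reactant, is a double bond in the product, with one hydrogen on each of its carbons. Now look at the sulfur: its link to O6 is drawn single in the sulfenic acid and double in the sulfoxide, and S3 bears the methyl group, O6 and C7, drawn as a stereocentre. Every structure stays as optimised in the gas phase; a solvent model changes the energy alone; a barrier is counted from the separated molecules; one level serves throughout, B3LYP-D3(BJ)/def2-SVP, and the energies are electronic. For this step the calculation gives a barrier of 8.6 kcal/mol in the gas phase and of 11.2 kcal/mol in a conductor-like polarizable continuum model of acetonitrile: a change of +2.6 kcal/mol. Across the 338 steps counted in this class, the shift of the barrier has +3.0 kcal/mol as its median and +2.3 kcal/mol to +3.7 kcal/mol as the span of eight in ten; this step, itself counted, lies within that span. Turning to a further step of this class, add 3.0 kcal/mol to its barrier in the gas phase to estimate the one in the conductor-like model of acetonitrile, in most cases within 0.7 kcal/mol, the span's greatest distance from the median; the margin is on the shift alone, not on how true the continuum model is. On the present step 8.6 kcal/mol plus 3.0 kcal/mol comes out at 11.6 kcal/mol; the barrier computed in the conductor-like model of acetonitrile is 11.2 kcal/mol, so that 0.4 kcal/mol lies between the two, inside the margin; had nothing been added, 2.6 kcal/mol would lie between the two.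

How often such an estimate holds was counted on some computed cases of the class; for further cases it may hold less often.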